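Start with what sits on the reacting carbons of `Cl[C:5]([CH2:7][CH2:6][CH:9]=[CH2:8])=[CH2:1]`. C5 carries the chlorine and is double-bonded to the methylene end C1. C5 is also joined to the methylene C7, which is joined to the methylene C6. C6 leads on to C9, and C9 is double-bonded to the other terminal methylene, C8. So the chain has a double bond at each end and two saturated carbons in the middle, with chlorine as the only group that is not carbon or hydrogen.

The two terminal carbons are the ones that meet: C8-C1 forms. In the same step C6-C7 breaks. C9-C6 rises to a double bond and C7-C5 rises to a double bond. C8-C9 drops to a single bond and C5-C1 drops to a single bond. The chlorine stays on C5 throughout, and the product `Cl[C:5](=[CH2:7])[CH2:1][CH2:8][CH:9]=[CH2:6]` is the same compound as the starting material, with the carbons in new places. At the saddle point the reacting atoms form a ring of six atoms, in a chair shape.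

All stationary points were optimised at B3LYP-D3(BJ)/def2-SVP, and the remaining levels are single points on those structures. How high is the climb to this chair? How does the answer differ when the energy is taken at another level?

The convention comes before any energy: barriers are counted from the reactant at its lowest located minimum; unless something else is named they are given in electronic energy, in the gas phase, at B3LYP-D3(BJ)/def2-SVP.

The shifts come next, starting with the same basis set and the dispersion term left off. In the calculation, set against B3LYP-D3(BJ)/def2-SVP, B3LYP/def2-SVP//B3LYP-D3(BJ)/def2-SVP raises the barrier, counted from the reactant at its lowest located minimum, by 1.6 kcal/mol, both in electronic energy in the gas phase. With the other basis set, set against B3LYP-D3(BJ)/def2-SVP, B3LYP/6-31G(d)//B3LYP-D3(BJ)/def2-SVP moves the barrier, counted from the reactant at its lowest located minimum, by 0.3 kcal/mol, which counts as about the same, both in electronic energy in the gas phase (this shift includes the effect of dropping the dispersion correction). For the remaining level, set against B3LYP-D3(BJ)/def2-SVP, M06-2X/6-31G(d)//B3LYP-D3(BJ)/def2-SVP moves the barrier, counted from the reactant at its lowest located minimum, by 0.6 kcal/mol, which counts as about the same, both in electronic energy in the gas phase.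

Now the barriers themselves, in that order. The optimisation level itself yields a barrier in electronic energy above the reactant at its lowest located minimum at B3LYP-D3(BJ)/def2-SVP in the gas phase that comes to 31.2 kcal/mol. The first single point has a barrier in electronic energy above the reactant at its lowest located minimum at B3LYP/def2-SVP//B3LYP-D3(BJ)/def2-SVP in the gas phase that comes to 32.8 kcal/mol. Next stands a barrier in electronic energy above the reactant at its lowest located minimum at B3LYP/6-31G(d)//B3LYP-D3(BJ)/def2-SVP in the gas phase that comes to 31.5 kcal/mol. The series closes with a barrier in electronic energy above the reactant at its lowest located minimum at M06-2X/6-31G(d)//B3LYP-D3(BJ)/def2-SVP in the gas phase that comes to 31.9 kcal/mol.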